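The first partner, `CC[C:8]#[N+:1][N-:5]C`, is a chain of three reacting atoms. C8 carries an ethyl group and is drawn with a triple bond to N1. N1 holds a formal positive charge, and N5, with a formal negative charge, carries a methyl group. The second partner, `FC(F)(F)[C:2]#[CH:9]`, is an alkyne. Its carbon C2 bears the trifluoromethyl group, and its other carbon C9 bears only a hydrogen.

The product `CC[c:8]1[n:1][n:5](C)[c:2](C(F)(F)F)[cH:9]1` is a ring of five atoms as drawn, in which C8, N1, N5, C2 and C9 are all members. Two bonds form: C8-C9 is a new bond between the ethyl-bearing carbon and the hydrogen-bearing alkyne carbon, and N5-C2 is a new bond between the methylated nitrogen and the carbon with the trifluoromethyl group. The methyl group and the trifluoromethyl group thus end up on neighbouring ring atoms. The drawn triple bonds of both partners are gone in the product.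

Several things are open. How high is the barrier? Where on the way does the transition state lie? Does the path pass through one stage or through several? And how do the two new bonds stand relative to each other at the transition state?

Two conventions are needed for what comes next. Throughout, by bond order is meant the Wiberg bond order in the IAO basis, by charge the IAO charge. As to energies, unless something else is named, an energy here is an electronic energy at B3LYP-D3(BJ)/def2-SVP in the gas phase, and a barrier is counted from the complex of the two partners.

The place to begin is the reactant end of the path, with the two gaps that are to close and the energy there. In the calculation, 1% into the stretch of the path in which the bonds change, the electronic energy at B3LYP-D3(BJ)/def2-SVP in the gas phase stands at 3.2 kcal/mol above the complex of the two partners; C8-C9 is 2.62 Å long (bond order 0.09), N5-C2 is 2.63 Å long (0.08).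

Next comes the question of the top of the climb. The computed path shows a 4.4 kcal/mol barrier in electronic energy above the complex of the two partners at B3LYP-D3(BJ)/def2-SVP in the gas phase. On the same geometries, the second level yields a 6.1 kcal/mol barrier in electronic energy above the complex of the two partners at ωB97M-V/def2-TZVP//B3LYP-D3(BJ)/def2-SVP in the gas phase.

Where does this summit stand among the bond changes? According to the calculation, the transition state lies at 19% of the stretch of the path in which the bonds change. At that place the five reacting atoms form a ring of five atoms. Measured against the whole change, judged by how far the bond changes have come, the transition state is early.

How do the two new bonds compare there? The bond orders say that at the transition state, C8-C9 and N5-C2 are about equally far along.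

Is there a resting place anywhere on the way to the product? The computed profile has a plain form: the path runs in one stage.

Each new bond also has a midpoint of its own on this path. For the carbon-carbon bond, C8-C9 reaches half of its change at 49% of the stretch of the path in which the bonds change. For the nitrogen-carbon bond, N5-C2 reaches half of its change at 56% of that stretch.

What remains is to look at the product end, where the question is how long the two new bonds are, what their bond orders have become, and where the energy stands. Here 74% into the stretch of the path in which the bonds change, the electronic energy at B3LYP-D3(BJ)/def2-SVP in the gas phase stands at 49.0 kcal/mol below the complex of the two partners; C8-C9 is 1.64 Å long (bond order 1.03), N5-C2 is 1.79 Å long (0.87).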